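`CC(C)C[C:6]1=[CH:5][CH2:1][C:8](=[O:9])[C@H:7]1C`

Two bonds have to be broken, C1-C8 and C7-C8, and none has to be made between atoms not yet joined: `CC(C)C[C:6]1=[CH:5][CH2:1][C:8](=[O:9])[C@H:7]1C>>CC(C)C/[C:6]([CH:5]=[CH2:1])=[CH:7]/C.[C-:8]#[O+:9]`. The step drawn here, read from left to right, is a cheletropic loss of carbon monoxide from a cyclic ketone to a diene. The reactant, `CC(C)C[C:6]1=[CH:5][CH2:1][C:8](=[O:9])[C@H:7]1C`, is a five-membered ring of C1, C5, C6, C7 and C8, with one ring double bond, C5-C6, and a ketone at C8, whose oxygen is O9. Besides O9, the ketone carbon C8 is bonded only to its two ring neighbours, C1 and C7. C1 is a methylene carbon between C8 and C5, and C5 bears one hydrogen. C6 carries the isobutyl group and is bonded to C7. C7 is the stereocentre of the ring: it bears a methyl group and one hydrogen. C1 and C7 are each attached directly to a carbon of the ring double bond, so the two bonds that break lie on either side of the ketone carbon and each is one bond removed from that alkene. C1-C8 breaks and C7-C8 breaks, and C8 departs with O9 as carbon monoxide, `[C-:8]#[O+:9]`, where C8-O9 rises to a triple bond, drawn with a formal negative charge on C8 and a formal positive charge on O9. The ring is gone from the open chain left behind, `[CH2:1]=[CH:5]/[C:6](=[CH:7]\C)CC(C)C`: C1-C5 rises to a double bond, C6-C7 rises to a double bond, and C5-C6 drops to a single bond. C1 is now a methylene end, and C7, bearing its methyl group and hydrogen, is a stereocentre no longer. The geometries come from B3LYP-D3(BJ)/def2-SVP; the barriers, electronic energies in the gas phase, count from the reactant at its lowest located minimum. -0.6 kcal/mol: by so much this step's barrier moves from B3LYP/def2-SVP, 58.0 kcal/mol, to B3LYP-D3(BJ)/def2-SVP, 57.4 kcal/mol. The class's own record, 378 steps computed alike: a median move of -1.1 kcal/mol, eight of ten from -1.8 kcal/mol to -0.6 kcal/mol: this step lies at the upper edge of that span. For a next step of this class computed alike: add the class's median to the barrier at B3LYP/def2-SVP and allow for 0.7 kcal/mol: so near the sum came to the barrier at B3LYP-D3(BJ)/def2-SVP in eight of ten or more of these steps. For this step the sum is 56.9 kcal/mol and the barrier at B3LYP-D3(BJ)/def2-SVP 57.4 kcal/mol: 0.5 kcal/mol apart, within the allowance.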